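Let us begin with what the board shows us. We draw the methylthio member as `CC[C:3]#[N+:4][CH2-:1].CS[C:2](C)=[CH2:5]>>CC[C:3]1=[N:4][CH2:1][CH2:5][C@@:2]1(C)SC`. The nitrile ylide `[CH2-:1][N+:4]#[C:3]CC` meets the alkene `[CH2:5]=[C:2](C)SC`, and two bonds form: C3-C2 and C1-C5. C1 is the methylene end of the ylide, C5 is the methylene end of the alkene, and C3 carries an ethyl group. The product `CC[C:3]1=[N:4][CH2:1][CH2:5][C@@:2]1(C)SC` has a five-membered ring. In the second member the alkene is `[CH2:5]=[C:2](C)C=O`. The ylide stays as it is, and the methyl group on C2 stays too. What we change is one group on C2: methylthio in one member, formyl in the other. That places the change directly on a reacting atom, the carbon that receives the bond from C3.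

From the structures alone, what would we look for? The forecaster reasoned that C1 would behave as a carbanion and would seek the most electron-poor carbon of the partner. The forecaster expected the formyl group to pull the empty orbital of the alkene low and to concentrate it on C5. It reasoned that the sulfur lone pair should put extra electron density on C5. The forecaster thought that nucleophile would then meet nucleophile and that charge transfer would be weak. The forecaster concluded that the formyl member would have the lower barrier, and it guessed a size for the gap.

Unless the sentence names something else, read every energy as electronic energy at ωB97M-V/def2-TZVP on geometries from B3LYP-D3(BJ)/def2-SVP in the gas phase and every barrier as measured from the separated molecules. The blind forecast that the formyl member would have the lower barrier holds: the barrier in electronic energy above the separated molecules at ωB97M-V/def2-TZVP//B3LYP-D3(BJ)/def2-SVP in the gas phase for the formyl member, -0.2 kcal/mol, is lower than that for the methylthio member, 5.4 kcal/mol. On the size of the gap, the blind forecast of 6.0 kcal/mol for the gap by which the formyl member would lie below the other, both barriers taken in electronic energy above the separated molecules at ωB97M-V/def2-TZVP//B3LYP-D3(BJ)/def2-SVP in the gas phase, came out 0.4 kcal/mol too large, which counts as a hit. Side by side, the barrier in electronic energy above the separated molecules at ωB97M-V/def2-TZVP//B3LYP-D3(BJ)/def2-SVP in the gas phase of the methylthio member lies 5.6 kcal/mol above that of the formyl member. We can set a second pair of barriers beside these: the barrier in electronic energy above the separated molecules at B3LYP-D3(BJ)/def2-SVP in the gas phase for the methylthio member, 2.2 kcal/mol, is higher than that for the formyl member, -3.9 kcal/mol.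

Now we look inside each transition state, one bond at a time. By bond order is meant the Wiberg bond order in the IAO basis, by charge the IAO charge, at B3LYP-D3(BJ)/def2-SVP. The transition state is early in both members. Our changed group stands on C2. We ask about C3-C2 now, the bond that C2 receives. Here the share of its change in bond order that C3-C2 has made at the transition state of the formyl member, 12%, is smaller than that at the transition state of the methylthio member, 21%. We turn to the bond between the methylene ends, C1-C5. The share of its change in bond order that C1-C5 has made at the transition state of the formyl member, 24%, and that at the transition state of the methylthio member, 24%, are about the same. Inside the methylthio member, C1-C5 and C3-C2 are about equally far along at the transition state of the methylthio member.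

Then we look along the path to its end, where the ring stands closed. The reaction energy in electronic energy between the separate, relaxed molecules of the two sides at ωB97M-V/def2-TZVP//B3LYP-D3(BJ)/def2-SVP in the gas phase for the formyl member, -74.0 kcal/mol, is higher than that for the methylthio member, -76.9 kcal/mol.

Back at the transition state, we read the charges on the alkene carbons. The charge on C2 at the transition state of the formyl member, -0.04 e, is more positive than that at the transition state of the methylthio member, -0.10 e. At the methylene carbon, the charge on C5 at the transition state of the methylthio member, -0.32 e, is more negative than that at the transition state of the formyl member, -0.29 e. We move across to C3, the ylide carbon bonding to C2. The charge on C3 at the transition state of the formyl member, 0.10 e, is more positive than that at the transition state of the methylthio member, 0.06 e. Does the charge on C3 at the transition state go along with the barrier here?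

In this pair the lower barrier in electronic energy above the separated molecules at ωB97M-V/def2-TZVP//B3LYP-D3(BJ)/def2-SVP in the gas phase goes with the more positive charge on C3 at the transition state.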